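Question: for the rearrangement `C[C:4]1=[C:7](N)C[O:6][C:1]1=O>>C[C:4](=[C:1]=O)[C@@:7]1(N)C[O:6]1`, how high is the barrier, how long are the two changing carbon-oxygen bonds at the saddle point, and where on the path does the transition state lie?

The forecaster thought at once of a ring contraction in which the ring oxygen would change partners. The drawn structures show what must happen. In the reactant `C[C:4]1=[C:7](N)C[O:6][C:1]1=O` the five-membered ring holds the carbonyl carbon C1, the methyl-bearing carbon C4, the amino-bearing carbon C7, a methylene group and the ring oxygen O6. In the product `C[C:4](=[C:1]=O)[C@@:7]1(N)C[O:6]1` O6 sits in a three-membered ring with C7 and the methylene carbon. C1-O6 breaks. C7-O6 forms. C7-C4 drops to a single bond. C1-C4 rises to a double bond. The four reacting atoms C1, C4, C7 and O6 make up a four-membered ring at the transition state.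

The forecaster pictured the event as a heterolysis helped by the amino group. It reasoned that the departure of O6 would leave C1 short of electrons, and that this shortage would be passed along C4 to C7. The amino group was expected to steady C7 with its lone pair, while the oxygen was expected to swing round and add to C7. On the barrier, the forecaster argued that a conjugated lactone would be traded for a less stable product. It also reasoned that a charge-separated transition state would find no stabilization in an isolated molecule, so the climb should be costly. On the position, the forecaster held that such a product and such a polar saddle point should put the transition state close to the product side. The old bond to C1 was therefore expected to be all but gone. The new bond to C7 was expected to be partly made but still stretched beyond its final length.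

Now the calculation, geometry before energy. At the saddle point it gives 1.86 Å for C7-O6 and 2.22 Å for C1-O6 at the transition state. For reference, the calculation has C1-O6 at 1.39 Å at the reactant end of the path and C7-O6 at 1.44 Å at the product end of the path. A convention is needed for what comes next: by bond order is meant the Wiberg bond order in the IAO basis, by charge the IAO charge. On this measure the calculation finds that C1-O6 stands at 81% of its change in bond order at the transition state, and that C7-O6 stands at 49% of its change in bond order. As for the sequence, along the path C1-O6 changes before C7-O6, and along the path the bonds change in one stage. The polar character can be followed on the oxygen, for which the calculation gives O6 with a charge of -0.35 e at the reactant end of the path and then O6 with a charge of -0.55 e at the transition state. At the amino-bearing carbon it gives C7 with a charge of 0.13 e at the reactant end of the path and C7 with a charge of 0.27 e at the transition state.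

For the energies one convention applies: barriers are counted from the minimum at the reactant end of the path; unless something else is named they are given in electronic energy, in the gas phase, at B3LYP-D3(BJ)/def2-SVP. The calculation gives a 64.8 kcal/mol barrier in electronic energy above the minimum at the reactant end of the path at B3LYP-D3(BJ)/def2-SVP in the gas phase. Across the whole step it gives a reaction energy of 54.2 kcal/mol in electronic energy between the minima at the two ends of the path at B3LYP-D3(BJ)/def2-SVP in the gas phase.

The verdicts, item by item. On the height of the climb: the blind forecast of 46.0 kcal/mol for the barrier in electronic energy above the minimum at the reactant end of the path at B3LYP-D3(BJ)/def2-SVP in the gas phase came out 18.8 kcal/mol too low. On the forming bond: the blind forecast of 1.95 Å for C7-O6 at the transition state came out 0.09 Å too long, which counts as a hit. On the breaking bond: the forecast of 2.15 Å for C1-O6 came out 0.07 Å too short, which counts as a hit. On the place of the saddle point along the path: the blind forecast that the transition state would be late holds: the transition state is late.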